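`C[C:4]#[C:1]C.C1CC1[S:7][OH:9]>>C/[CH:4]=[C:1](\C)[S@@:7](C1CC1)=[O:9]`

`C[C:4]#[C:1]C.Fc1c(F)c(F)c([S:7][OH:9])c(F)c1F>>C/[CH:4]=[C:1](\C)[S@:7](c1c(F)c(F)c(F)c(F)c1F)=[O:9]`

One class holds both reactions shown: taken from left to right as drawn, either one is a syn addition of a sulfenic acid to an alkyne over five centres, giving the vinyl sulfoxide.

The single change between the two structures is the group on S7: a cyclopropyl group in the cyclopropyl member, a pentafluorophenyl group in the pentafluorophenyl member. The cyclopropyl group is a saturated ring of three carbon atoms. The pentafluorophenyl group is a benzene ring of six carbon atoms, of which five carry fluorine and the sixth is the point of attachment.

On the left-hand side of each reaction stand two separate molecules. One is the alkyne, whose atoms C1 and C4 each carry a methyl group. The other is the sulfenic acid, in which S7 is bonded to the varied group and to O9, and O9 is bonded to H9. On the right-hand side stands one molecule, the vinyl sulfoxide.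

For both members, the bonds between the two sides differ in the same way. C1-S7 is a new bond, C4-H9 is a new bond, and O9-H9 is lost. C4-C1 is drawn triple on the left-hand side and double on the right-hand side. The sulfur-oxygen bond is drawn single on the left-hand side and double on the right-hand side.

In each member, on both sides, a ring carbon of the varied group is bonded directly to S7, one of the atoms whose bonds change. On the right-hand side, S7 links that group to C1 and to O9.

Right-hand side less left-hand side, taken between the separate, relaxed molecules of the two sides: that is either member's reaction energy; the reaction energies compared are electronic ones, from the single level B3LYP-D3(BJ)/def2-SVP; a difference of 1.0 kcal/mol or less is too close to call; above that, the lower reaction energy is the more negative or less positive one; structures are not part of the comparison: reactants and products are the gas-phase ones in both media.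

The cyclopropyl member's reaction energy in the gas phase amounts to -24.3 kcal/mol, the pentafluorophenyl member's to -19.3 kcal/mol, so that the cyclopropyl member lies 5.0 kcal/mol lower.

The reaction energies in a conductor-like polarizable continuum model of toluene are -23.6 kcal/mol (the cyclopropyl member) and -19.1 kcal/mol (the pentafluorophenyl member); the cyclopropyl member's reaction energy is the lower of the two, by 4.5 kcal/mol.

Run the pentafluorophenyl member's reaction forwards and the cyclopropyl member's backwards, on paper: the energy of that exchange is the pentafluorophenyl member's reaction energy less the cyclopropyl member's.

Putting the conductor-like model of toluene in place of the gas phase shifts the cyclopropyl member's reaction energy by +0.7 kcal/mol and the pentafluorophenyl member's by +0.2 kcal/mol; with its sign, the difference is +5.0 kcal/mol before and +4.5 kcal/mol after the change, 0.5 kcal/mol apart.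

For this class the count runs over 217 pairs, which draw on 172 reactions: 0.3 kcal/mol is the median size of a difference's change, 0.5 kcal/mol that of a reaction energy's shift; in eight pairs out of ten the change is 0.5 kcal/mol or less; a lower member is named in the gas phase in 144 pairs; in the conductor-like model of toluene that member stays lower in 137, gives way in none, and the call is too close in 7; this pair was itself counted.

Looking ahead to the next pair of this class, carry the difference in the gas phase over unchanged; eight times out of ten the difference in the conductor-like model of toluene lies within 0.5 kcal/mol of that; of the 144 ranked pairs the ranking survives in 137; for a single reaction energy the median shift is 0.5 kcal/mol, above the difference's 0.3 kcal/mol yet under two times that; what is measured is the change of medium, not the error of the continuum model.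

This pair's own difference changes by 0.5 kcal/mol between the two settings, within the rule's 0.5 kcal/mol; the cyclopropyl member stays the lower member, in the gas phase and in the conductor-like model of toluene.

How often such an estimate holds was counted on some computed cases of the class; for further cases it may hold less often.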